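The bonds at stake stand in `CC(C)O[C:4]1=[C:6](C)[CH2:2][S@:5](=O)[O:9][CH2:1]1>>CC(C)O[C:4]([C:6](C)=[CH2:2])=[CH2:1].O=[S:5]=[O:9]`: C2-S5 breaks and C1-O9 breaks. What has to be made from what remains? C2-C6 rises to a double bond, C4-C1 rises to a double bond and O9-S5 rises to a double bond, while C6-C4 drops to a single bond. As drawn, from left to right, this step is a retro-hetero-Diels-Alder loss of sulfur dioxide from a sultine to a diene.

A careful reader wants to know whether one saddle point connects these two sides, and what shape it has. The optimisation finds one, with the reacting atoms in a ring of six atoms, exo in shape. The saddle point and the minima on both sides were optimised at B3LYP-D3(BJ)/def2-SVP, and every other level here is a single point on those geometries. Two questions stay open. How high is the barrier, and how much of any quoted height depends on the level named beside it? The level is B3LYP-D3(BJ)/def2-SVP in the gas phase, the energies are given in electronic energy and a barrier is counted from the reactant at its lowest located minimum, unless something else is named.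

The shifts have to be settled before any barrier is quoted, so each level is taken in turn. Set against B3LYP-D3(BJ)/def2-SVP, B3LYP/6-31G(d)//B3LYP-D3(BJ)/def2-SVP lowers the barrier, counted from the reactant at its lowest located minimum, by 1.5 kcal/mol; both barriers are in electronic energy in the gas phase. The next level to examine carries another name. Set against B3LYP-D3(BJ)/def2-SVP, M06-2X/6-31G(d)//B3LYP-D3(BJ)/def2-SVP raises the barrier, counted from the reactant at its lowest located minimum, by 9.5 kcal/mol; both barriers are in electronic energy in the gas phase. What happens when that name stays and the basis set changes? Set against B3LYP-D3(BJ)/def2-SVP, M06-2X/6-311+G(d,p)//B3LYP-D3(BJ)/def2-SVP raises the barrier, counted from the reactant at its lowest located minimum, by 7.4 kcal/mol; both barriers are in electronic energy in the gas phase. One further name remains to be tested. Set against B3LYP-D3(BJ)/def2-SVP, ωB97M-V/def2-TZVP//B3LYP-D3(BJ)/def2-SVP raises the barrier, counted from the reactant at its lowest located minimum, by 5.6 kcal/mol; both barriers are in electronic energy in the gas phase.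

Now the heights themselves, in the same sequence, each with its own label attached. The reference is a barrier that comes to 20.4 kcal/mol above the reactant at its lowest located minimum, in electronic energy at B3LYP-D3(BJ)/def2-SVP in the gas phase. Beside it stands a barrier that comes to 18.9 kcal/mol above the reactant at its lowest located minimum, in electronic energy at B3LYP/6-31G(d)//B3LYP-D3(BJ)/def2-SVP in the gas phase. Next comes a barrier that comes to 29.9 kcal/mol above the reactant at its lowest located minimum, in electronic energy at M06-2X/6-31G(d)//B3LYP-D3(BJ)/def2-SVP in the gas phase. Then there is a barrier that comes to 27.8 kcal/mol above the reactant at its lowest located minimum, in electronic energy at M06-2X/6-311+G(d,p)//B3LYP-D3(BJ)/def2-SVP in the gas phase. The series closes with a barrier that comes to 26.0 kcal/mol above the reactant at its lowest located minimum, in electronic energy at ωB97M-V/def2-TZVP//B3LYP-D3(BJ)/def2-SVP in the gas phase.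

One more quantity needs checking, and it has nothing to do with the saddle point. How do the diene and sulfur dioxide, taken apart, stand against the sultine they come from? The calculation gives a 12.7 kcal/mol reaction energy between the separate, relaxed molecules of the two sides, in electronic energy at B3LYP-D3(BJ)/def2-SVP in the gas phase. Beside it stands a 4.5 kcal/mol reaction energy between the separate, relaxed molecules of the two sides, in electronic energy at B3LYP/6-31G(d)//B3LYP-D3(BJ)/def2-SVP in the gas phase. Next comes a 17.2 kcal/mol reaction energy between the separate, relaxed molecules of the two sides, in electronic energy at M06-2X/6-31G(d)//B3LYP-D3(BJ)/def2-SVP in the gas phase. Then there is a 15.1 kcal/mol reaction energy between the separate, relaxed molecules of the two sides, in electronic energy at M06-2X/6-311+G(d,p)//B3LYP-D3(BJ)/def2-SVP in the gas phase. The series closes with a 6.0 kcal/mol reaction energy between the separate, relaxed molecules of the two sides, in electronic energy at ωB97M-V/def2-TZVP//B3LYP-D3(BJ)/def2-SVP in the gas phase.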